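Question: how high is the barrier of this step, how long are its two forming bonds at the transition state, and how far along is that transition state?

The forecaster could see the structures of both molecules, the bonds that change, the level and the medium; it could see no number of the calculation. As drawn, from left to right, this step is a 1,3-dipolar cycloaddition of a nitrile sulfide to an alkene. Partner A is `[CH:3]#[N+:9][S-:4]`, which bears C3, S4 and N9, and partner B is `[CH2:6]=[CH:5]C(=O)OC`, which bears C5 and C6.

Partner A is a chain of three heavy atoms: C3 carries one hydrogen and is triple-bonded to N9, and N9 is bonded to S4. As drawn, N9 bears a formal positive charge and S4 a formal negative charge. In partner B, C5 carries the ester group and is double-bonded to C6, a methylene end. Two bonds form, C3-C6 and S4-C5. C6-C5 drops to a single bond, and the product as drawn has a double bond between C3 and N9. The product as drawn holds a five-membered ring. Going round that ring, the atoms run S4, N9, C3, C6 and C5, with the ester group still on C5.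

The forecaster reasoned that the ester group would make the alkene of partner B electron-poor. It mistook C3 for the nucleophilic end, which in a nitrile sulfide is the sulfur, and argued that partner A would be soft and polarizable at S4. The forecaster expected the filled orbital of partner A to meet the empty orbital of partner B. It reasoned that this empty orbital would have its largest coefficient on C6. The forecaster concluded that C3-C6 should be the more developed of the two forming bonds at the transition state. It expected the S4-C5 distance to exceed the C3-C6 distance, given the larger size of sulfur and its lagging engagement. Partner A was thought to be a high-energy, weakly bound dipole, so it should react through an early transition state. The forecaster argued that electron-poor alkenes should react readily with this kind of dipole.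

Now to the calculation. The path runs in one stage. For the carbon-carbon bond, the optimised structures have a C3-C6 distance of 1.51 Å at the product end of the path and a C3-C6 distance of 2.24 Å at the transition state. The forecast of 2.25 Å for C3-C6 was 0.01 Å too long, which counts as a hit. At the sulfur end, the same two structures have an S4-C5 distance of 1.88 Å at the product end of the path and an S4-C5 distance of 2.88 Å at the transition state. The forecast of 2.55 Å for S4-C5 was 0.33 Å too short.

Distances alone leave open how much bonding exists at the saddle point, so bond orders are the next thing to read. By bond order is meant the Wiberg bond order in the IAO basis, by charge the IAO charge, at B3LYP-D3(BJ)/def2-SVP. The two forming bonds stand at a C3-C6 bond order of 0.27 at the transition state and an S4-C5 bond order of 0.18. The two old multiple bonds carry a C3-N9 bond order of 2.25 and a C6-C5 bond order of 1.65. In terms of progress, C3-C6 has covered 27% of the way to its product bond order, and S4-C5 has covered 20% of the way to its product bond order. The two forming bonds have made 24% of their change in bond order on average, with a synchronicity of 0.85 at the transition state. Concerning the position of the saddle point on the path, the blind forecast that the transition state would be early holds: this is an early transition state.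

The charges on the atoms that take part in the new bonds can be read at two points of the path. S4 carries a charge of -0.10 e on S4 at the reactant end of the path and a charge of 0.05 e on S4 at the transition state. On C6 the calculation has a charge of -0.24 e on C6 at the reactant end of the path and a charge of -0.27 e on C6 at the transition state.

That leaves the energies. What follows is electronic energy at ωB97M-V/def2-TZVP on geometries from B3LYP-D3(BJ)/def2-SVP in the gas phase wherever nothing else is named, with each barrier counted from the complex of the two partners. For the energy spent on the partners themselves, the calculation gives an electronic distortion energy of partner A of 10.3 kcal/mol at B3LYP-D3(BJ)/def2-SVP in the gas phase. Partner B comes in with an electronic distortion energy of partner B of 2.9 kcal/mol at B3LYP-D3(BJ)/def2-SVP in the gas phase. Set against these stands an electronic interaction energy of -12.7 kcal/mol between the two distorted partners at the transition state at B3LYP-D3(BJ)/def2-SVP in the gas phase. For the whole step the calculation reaches a reaction energy of -47.7 kcal/mol in electronic energy between the minima at the two ends of the path at ωB97M-V/def2-TZVP//B3LYP-D3(BJ)/def2-SVP in the gas phase. The height of the saddle point remains, and the calculation arrives at a barrier in electronic energy above the complex of the two partners at ωB97M-V/def2-TZVP//B3LYP-D3(BJ)/def2-SVP in the gas phase that comes to 10.6 kcal/mol. The blind forecast of 12.0 kcal/mol for the barrier in electronic energy above the complex of the two partners at ωB97M-V/def2-TZVP//B3LYP-D3(BJ)/def2-SVP in the gas phase was 1.4 kcal/mol too high, which counts as a hit.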